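`C[CH:2]([OH:4])[C:1](N)(O)[O:5]O`

Notes to self on the swap step. Bonds that change: C1-O4 forms, C2-O5 forms, C1-O5 breaks, C2-O4 breaks. Written with labels, the step is `C[CH:2]([OH:4])[C:1](N)(O)[O:5]O>>C[CH:2]([O:5]O)[C:1](N)(O)[OH:4]`.

Reading the reactant `C[CH:2]([OH:4])[C:1](N)(O)[O:5]O`: C2 carries a methyl group, a hydrogen and the hydroxyl oxygen O4. Its neighbour C1 carries an amino group, a hydroxyl group and O5, which is the inner oxygen of a hydroperoxy group. In the product `C[CH:2]([O:5]O)[C:1](N)(O)[OH:4]` the two oxygens have traded carbons. O5 takes its outer oxygen along to C2, and O4 keeps its hydrogen and ends up on C1. The carbon-carbon link between C1 and C2 is drawn the same on both sides. At the saddle point the reacting atoms C1, C2, O4 and O5 form a ring of four atoms.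

All stationary points, meaning the saddle point and the minima on both sides of it, were optimised at B3LYP-D3(BJ)/def2-SVP. The other levels are single points on those structures.

Questions for later reading. How high is the barrier for trading two oxygens across one carbon-carbon link? How much does that number depend on the level quoted with it? And where do the two end minima lie relative to each other?

Convention ahead of any energy: the level is B3LYP-D3(BJ)/def2-SVP in the gas phase and the energies are given in electronic energy, unless something else is named; a barrier is counted from the minimum at the reactant end of the path.

Shifts come ahead of the absolute values, taken level by level from the geometry's own. To start, going from B3LYP-D3(BJ)/def2-SVP to B3LYP/def2-SVP//B3LYP-D3(BJ)/def2-SVP, in electronic energy in the gas phase, moves the barrier, counted from the minimum at the reactant end of the path, by 0.2 kcal/mol, which counts as about the same. For the next level, going from B3LYP-D3(BJ)/def2-SVP to M06-2X/def2-TZVP//B3LYP-D3(BJ)/def2-SVP, in electronic energy in the gas phase, raises the barrier, counted from the minimum at the reactant end of the path, by 8.4 kcal/mol. For the remaining one, going from B3LYP-D3(BJ)/def2-SVP to ωB97M-V/def2-TZVP//B3LYP-D3(BJ)/def2-SVP, in electronic energy in the gas phase, raises the barrier, counted from the minimum at the reactant end of the path, by 3.8 kcal/mol.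

Now the barriers themselves in the same sequence: with the saddle point and the minima on both sides kept as optimised at B3LYP-D3(BJ)/def2-SVP, the barrier in electronic energy above the minimum at the reactant end of the path in the gas phase comes to 69.2 kcal/mol at B3LYP-D3(BJ)/def2-SVP, 69.3 kcal/mol at B3LYP/def2-SVP, 77.5 kcal/mol at M06-2X/def2-TZVP and 73.0 kcal/mol at ωB97M-V/def2-TZVP.

Reaction energies get their own paragraph. The geometry's own level has a reaction energy in electronic energy between the minima at the two ends of the path at B3LYP-D3(BJ)/def2-SVP in the gas phase that comes to 0.0 kcal/mol. Then comes a reaction energy in electronic energy between the minima at the two ends of the path at B3LYP/def2-SVP//B3LYP-D3(BJ)/def2-SVP in the gas phase that comes to -0.4 kcal/mol. Next in line is a reaction energy in electronic energy between the minima at the two ends of the path at M06-2X/def2-TZVP//B3LYP-D3(BJ)/def2-SVP in the gas phase that comes to -0.9 kcal/mol. The list closes with a reaction energy in electronic energy between the minima at the two ends of the path at ωB97M-V/def2-TZVP//B3LYP-D3(BJ)/def2-SVP in the gas phase that comes to -0.8 kcal/mol.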